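`COC/[CH:8]=[CH:6]/[CH2:4][O:3][C:9]#[N:1]>>COC[C@H:8]([CH:6]=[CH2:4])[N:1]=[C:9]=[O:3]`

`C/[CH:8]=[CH:6]/[CH2:4][O:3][C:9]#[N:1]>>C[C@@H:8]([CH:6]=[CH2:4])[N:1]=[C:9]=[O:3]`

The two reactions shown share their class: either one, taken from left to right as drawn, is a [3,3]-sigmatropic rearrangement of an allylic cyanate or thiocyanate to an isocyanate or isothiocyanate.

One group changes between the two: the methoxymethyl member carries a methoxymethyl group on C8, and the methyl member carries a methyl group there. Note to self, the left-hand side of each is an open chain: C8 double-bonded to C6, then C4, O3 and the cyano carbon C9, with C9 triple-bonded to N1. The right-hand side of each is an isocyanate, with N1 now on C8 and a vinyl end made of C6 and C4. For both members, N1-C8 forms and O3-C4 breaks. C4-C6 rises to a double bond, C6-C8 drops to a single bond, C9-O3 rises to a double bond, and N1-C9 goes from triple to double. The changed group sits on C8 on both sides, so it is directly on an atom whose bonds change: an alkene carbon on the left, the carbon bearing N1 on the right.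

What is compared throughout is the reaction energy at B3LYP-D3(BJ)/def2-SVP in the gas phase; a reaction energy is, for both members, the difference between the reactant and the product, each at its lowest located minimum, left-hand side subtracted from right-hand side; lower means more negative or less positive, and a lower member is named only where the two differ by more than 1.0 kcal/mol; neither kind of energy has structures of its own: structures and harmonic frequencies are those of B3LYP-D3(BJ)/def2-SVP; the zero-point-corrected energy of a molecule is its electronic energy together with what its harmonic vibrations hold at absolute zero.

The methoxymethyl member has a reaction energy of -30.4 kcal/mol in electronic energy, the methyl member one of -29.0 kcal/mol; the difference comes to 1.4 kcal/mol, and the lower value belongs to the methoxymethyl member.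

In the zero-point-corrected energy the methoxymethyl member shows a reaction energy of -30.4 kcal/mol, the methyl member one of -28.7 kcal/mol; the difference comes to 1.7 kcal/mol, and the lower value belongs to the methoxymethyl member.

The difference, the methyl member's reaction energy less the methoxymethyl member's, is itself a reaction energy: that of a formal exchange, the methyl member's reaction run forwards and the methoxymethyl member's run backwards.

As the kind of energy changes, the methoxymethyl member's reaction energy shifts by 0.0 kcal/mol, the methyl member's by +0.3 kcal/mol; that takes the difference from +1.4 kcal/mol to +1.7 kcal/mol: a change of 0.3 kcal/mol.

For 205 pairs from 147 reactions of the class, by size, reaction energies shift by 0.4 kcal/mol in the median and differences change by 0.2 kcal/mol; eight in ten differences change by no more than 0.4 kcal/mol; for the 151 pairs that can be ranked in electronic energy, the ranking in the zero-point-corrected energy is the same in 148, reversed in none and too close to call in 3; this pair was itself counted.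

On a further pair from this class, the difference in electronic energy serves as the estimate in the zero-point-corrected energy, to within 0.4 kcal/mol eight times out of ten; in 148 of the 151 ranked pairs the lower member stays the same; single reaction energies are shifted at least twice as much, 0.4 kcal/mol against 0.2 kcal/mol in the median; what is measured is the change of the kind of energy, not the error of the harmonic treatment.

Held against that rule, this pair's difference changes by 0.3 kcal/mol, within the rule's 0.4 kcal/mol; the ranking is the same both times: the methoxymethyl member lies lower in electronic energy and in the zero-point-corrected energy.

How often such an estimate holds was counted on some computed cases of the class; for further cases it may hold less often.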